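On the left of `CC(=O)OC[CH:3](COC(C)=O)[S:9][S@@:8](C)=[O:6]>>CC(=O)OC[C:3](COC(C)=O)=[S:9].C[S:8][OH:6]`, C3 carries one hydrogen, H3, one sulfur, S9, and two identical arms, each a methylene carbon joined through oxygen to an acetyl group. Next to C3, S9 is bonded to a second sulfur, S8, and S8 bears a methyl group and a doubly bonded oxygen, O6.

As drawn, from left to right, this step is a syn elimination of a thiosulfinate over five centres, giving a thiocarbonyl compound and a sulfenic acid.

S9 has two neighbours, C3 and S8; S8 has three, S9, O6 and the methyl carbon, and it is drawn as a stereocentre. H3 passes from C3 to O6: the H3-C3 bond breaks and the H3-O6 bond forms. The S9-S8 bond breaks, and the molecule comes apart into two. C3-S9 rises to a double bond, and S8-O6 drops to a single bond. At the saddle point the reacting atoms C3, S9, S8, O6 and H3 form a ring of five atoms. One product, `CC(=O)OC[C:3](=[S:9])COC(C)=O`, has no hydrogen on C3, and its carbon-sulfur double bond stands between two methylene carbons, each bearing an acetate oxygen. In the other, `C[S:8][OH:6]`, S8 has two neighbours, the methyl carbon and O6, and O6 carries the former H3; the stereocentre drawn at S8 in the reactant is gone.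

Barriers are told in electronic energy, at B3LYP-D3(BJ)/def2-SVP; every barrier is taken from the reactant at its lowest located minimum; the geometries are those optimised in the gas phase, and a solvent model enters by single-point energies on them. In a conductor-like polarizable continuum model of acetonitrile this step's barrier is 15.7 kcal/mol; in the SMD (solvation model based on density) continuum model of acetonitrile it is 15.4 kcal/mol: the change of model shifts the barrier by -0.3 kcal/mol. Taking the 89 counted steps of the class together, eight of ten shifts lie from -0.7 kcal/mol to -0.3 kcal/mol, around a median of -0.5 kcal/mol; this step, itself counted, lies at the upper edge of that span. Turning to a further step of this class, its barrier in the conductor-like model of acetonitrile less 0.5 kcal/mol stands for the one in the SMD model of acetonitrile, in most cases within 0.2 kcal/mol, the farthest that the span runs from its median; the margin is as wide as the shift scatters in the class and says nothing of a model's accuracy. Worked through for this step, 15.7 kcal/mol less 0.5 kcal/mol equals 15.2 kcal/mol; in the SMD model of acetonitrile the calculation finds 15.4 kcal/mol, and that leaves 0.2 kcal/mol, inside the margin; with nothing taken off the gap would be 0.3 kcal/mol.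

How often such an estimate holds was counted on some computed cases of the class; for further cases it may hold less often.

A basis as small as def2-SVP describes oxidised sulfur poorly. On the same geometries the more reliable ωB97M-V/def2-TZVP puts this step's gas-phase barrier 10.0 kcal/mol higher than B3LYP-D3(BJ)/def2-SVP does.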